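`O=C[C:8]1=[CH:5][C@H:1](c2ccccc2)[N:9]=[N:4][CH2:2]1>>O=C[C:8](/[CH:5]=[CH:1]\c1ccccc1)=[CH2:2].[N:9]#[N:4]`

`C[C:8]1=[CH:5][C@H:1](c2ccccc2)[N:9]=[N:4][CH2:2]1>>C[C:8](/[CH:5]=[CH:1]\c1ccccc1)=[CH2:2].[N:9]#[N:4]`

The two reactions drawn here belong to one class: read from left to right, each is a retro-Diels-Alder loss of dinitrogen from a 3,6-dihydropyridazine to a diene.

The one change between the formyl member and the methyl member is the group on C8: formyl in one, methyl in the other. The rest of the drawing is common to both. Each reactant is a six-membered ring running through C8, C5, C1, N9, N4 and C2. The ring holds a carbon-carbon double bond between C5 and C8 and a nitrogen-nitrogen double bond between N4 and N9. C1 carries a phenyl group and one hydrogen, C5 one hydrogen, and C2 two hydrogens. Two bonds break in each member, C1-N9 and C2-N4, and these cuts release both nitrogen atoms from the ring. C1-C5 rises to a double bond, C8-C2 rises to a double bond, C5-C8 drops to a single bond, and N4-N9 becomes a triple bond. The varied group stands on neither breaking bond. Its carbon anchor, C8, is next to C2, which loses its bond to N4. The products of each member are dinitrogen and an open-chain diene. The chain of that diene runs C2, C8, C5, C1, with a terminal methylene at C2, the phenyl group at C1, and the varied group still on C8.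

Which barrier is the lower is said only for gaps over 1.0 kcal/mol; the level and the medium stay the same throughout: B3LYP-D3(BJ)/def2-SVP, in the gas phase; the zero of both barriers is the reactant at its lowest located minimum; each structure is optimised at B3LYP-D3(BJ)/def2-SVP, and the harmonic frequencies are computed on it at the same level; a free energy here means 298.15 K and an ideal gas at 1 atm for every molecule.

The formyl member's barrier stands at 7.0 kcal/mol and the methyl member's at 10.3 kcal/mol in electronic energy, a gap of 3.3 kcal/mol with the formyl member as the lower.

In free energy the barrier is 5.9 kcal/mol for the formyl member and 8.5 kcal/mol for the methyl member; the formyl member's is the lower by 2.6 kcal/mol.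

The change from electronic energy to free energy moves the formyl member's barrier by -1.1 kcal/mol and the methyl member's by -1.8 kcal/mol; the gap, the methyl member's barrier less the formyl member's, goes from +3.3 kcal/mol to +2.6 kcal/mol: a move of 0.7 kcal/mol.

For the 315 pairs counted in this class, which 253 reactions make up, the median size of a barrier's move is 1.8 kcal/mol, that of a gap's move 0.4 kcal/mol; 0.7 kcal/mol or less is the move of eight gaps in ten; 144 of the pairs have a gap that is called in electronic energy: in free energy the order is kept in 120 of these, turned round in none and too close to call in 24; the count takes in this pair too.

As for a further pair of this class, the gap in electronic energy stands for the gap in free energy, give or take 0.7 kcal/mol in eight cases of ten; a single barrier is another matter: its median move, 1.8 kcal/mol, is at least twice the gap's, 0.4 kcal/mol; none of these numbers says how accurate the harmonic treatment is.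

With 0.7 kcal/mol, the move of this pair's gap lies within the allowance of 0.7 kcal/mol; and the order stands: the lower barrier is the formyl member's in electronic energy and in free energy.

How often such an estimate holds was counted on some computed cases of the class; for further cases it may hold less often.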